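In the reaction `COC(=O)[N:8]=[N+:5]=[N-:6].C[CH:4]=[CH2:9]>>COC(=O)[N:8]1[N:5]=[N:6][C@H:4](C)[CH2:9]1`, the chain N8, N5, N6 of the azide `COC(=O)[N:8]=[N+:5]=[N-:6]` carries an ester group on N8. The alkene `[CH2:9]=[CH:4]C` carries a methyl group on C4, and its other carbon, C9, is a bare methylene end. The second member keeps this azide and replaces the methyl group by a methoxycarbonyloxy group, giving the alkene `[CH2:9]=[CH:4]OC(=O)OC`, in which an oxygen is bonded directly to C4. The group that varies therefore sits on an atom that takes on a new bond. N6-C4 forms at this carbon and N8-C9 forms at the methylene end, while C9-C4 and N8-N5 each drop to a single bond. A ring of five atoms closes, as in the methyl product `COC(=O)N1C[C@@H](C)N=N1`.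

The forecaster expected the alkene to act as the electron-rich component and the azide as the electron-poor one. It reasoned that a lone pair on the oxygen at C4 would feed the double bond. The forecaster argued that the attached ester group would weaken this donation, but that the oxygen would still supply far more electron density than a methyl group; that last premise is probably mistaken, since a carbonate oxygen is only a weak π donor and also withdraws electron density inductively. It assumed that positive character building at C4 would be tolerated best by the better donor. The forecaster concluded that the methoxycarbonyloxy member should have the lower barrier, and it guessed the size of the gap.

What follows is electronic energy at ωB97M-V/def2-TZVP on geometries from B3LYP-D3(BJ)/def2-SVP in the gas phase, with each barrier counted from the separated molecules, wherever nothing else is named. The blind forecast that the methoxycarbonyloxy member would have the lower barrier does not hold: the barrier in electronic energy above the separated molecules at ωB97M-V/def2-TZVP//B3LYP-D3(BJ)/def2-SVP in the gas phase for the methoxycarbonyloxy member, 23.3 kcal/mol, is higher than that for the methyl member, 21.1 kcal/mol. On the size of the difference, the blind forecast of 3.0 kcal/mol for the gap by which the methoxycarbonyloxy member would lie below the other, both barriers taken in electronic energy above the separated molecules at ωB97M-V/def2-TZVP//B3LYP-D3(BJ)/def2-SVP in the gas phase, came out 5.2 kcal/mol too large. In the calculation, the barrier in electronic energy above the separated molecules at ωB97M-V/def2-TZVP//B3LYP-D3(BJ)/def2-SVP in the gas phase of the methoxycarbonyloxy member lies 2.2 kcal/mol above that of the methyl member.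

Bond orders are Wiberg bond orders in the IAO basis, at B3LYP-D3(BJ)/def2-SVP. The varied group stands on C4, and the bonds to ask about at each transition state are N6-C4 and its partner N8-C9. For the methoxycarbonyloxy member, N8-C9 and N6-C4 are about equally far along at the transition state of the methoxycarbonyloxy member. Set side by side, the two members are about the same in the mean share of their change in bond order that the two forming bonds have made, the share of its change in bond order that N8-C9 has made, the share of its change in bond order that N6-C4 has made and the synchronicity, all at the transition state. As for the position along the path, the transition state is early in both members. Where the step ends, the reaction energy in electronic energy between the separate, relaxed molecules of the two sides at ωB97M-V/def2-TZVP//B3LYP-D3(BJ)/def2-SVP in the gas phase for the methyl member, -32.2 kcal/mol, is lower than that for the methoxycarbonyloxy member, -30.6 kcal/mol. Turning to the level of the geometries, the barrier in electronic energy above the separated molecules at B3LYP-D3(BJ)/def2-SVP in the gas phase for the methyl member, 13.9 kcal/mol, is lower than that for the methoxycarbonyloxy member, 16.0 kcal/mol.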